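On the page stands `[Cl:5][C:6][Cl:3].CN(C)C(=O)[C:9]#[C:8]c1ccccc1>>CN(C)C(=O)[C:9]1=[C:8](c2ccccc2)[C@@:6]1([Cl:5])[Cl:3]`.

The forecaster thought straight away that the carbon with two chlorines would act as an electrophile reaching for the triple bond. The drawing itself is easy to read. C6 carries Cl3 and Cl5 and starts out bonded to no other carbon. C8 and C9 are the two ends of the triple bond; C9 carries the dimethylamide group and C8 carries the phenyl ring. The product is drawn with a three-membered ring that holds a double bond, and both chlorines stay in place. Two bonds form, C6-C9 and C6-C8.

As drawn, from left to right, this step is an addition of a singlet carbene to an alkyne (a cyclopropene forms). For the names used from here on, partner A is `[Cl:5][C:6][Cl:3]`, which bears Cl3, Cl5 and C6, and partner B is `CN(C)C(=O)[C:9]#[C:8]c1ccccc1`, which bears C8 and C9.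

The forecaster reasoned that the two ends of the triple bond should behave differently. The forecaster argued that an electrophile should bond to the carbon whose neighbour could best carry a developing positive charge. The phenyl ring on C8 should spread such a charge, so attack was expected at C9. The forecaster thought the carbene would also slide toward the amide-bearing carbon and away from the phenyl ring. C6-C9 should therefore be clearly the shorter of the two forming bonds at the transition state, with C6-C8 the longer.

On the barrier, the forecaster reasoned that a triple bond should be a stiffer and poorer partner than a double bond. It reasoned that the amide group should make the triple bond a weaker nucleophile, while the phenyl ring should partly offset that. The forecaster judged that these effects should be weighed against each other to reach a figure. The forecaster reasoned that a highly reactive carbene and a strongly exothermic step should give an early transition state. Both forming bonds should still be long there, and the triple bond should be stretched only slightly.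

Now for what the calculation has to say. Before any energy, a note on the bookkeeping: energies are given in electronic energy at ωB97M-V/def2-TZVP//B3LYP-D3(BJ)/def2-SVP in the gas phase, unless something else is named, and a barrier is counted from the separated molecules. The saddle point has a single imaginary frequency of 219i cm-1, and the path runs in one stage. Over the whole step, the calculation gives a -71.5 kcal/mol reaction energy in electronic energy between the separate, relaxed molecules of the two sides at ωB97M-V/def2-TZVP//B3LYP-D3(BJ)/def2-SVP in the gas phase.

Now the climb. It starts with a barrier in electronic energy above the complex of the two partners at ωB97M-V/def2-TZVP//B3LYP-D3(BJ)/def2-SVP in the gas phase that comes to 6.0 kcal/mol. The second figure is a barrier in electronic energy above the separated molecules at ωB97M-V/def2-TZVP//B3LYP-D3(BJ)/def2-SVP in the gas phase that comes to 0.8 kcal/mol. The blind forecast of 9.0 kcal/mol for the barrier in electronic energy above the separated molecules at ωB97M-V/def2-TZVP//B3LYP-D3(BJ)/def2-SVP in the gas phase was 8.2 kcal/mol too high.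

What does it cost to bring the two molecules into shape? The electronic distortion energy of partner B at B3LYP-D3(BJ)/def2-SVP in the gas phase, 4.0 kcal/mol, is larger than that of partner A, 0.3 kcal/mol. Against that cost stands an electronic interaction energy of -8.4 kcal/mol between the two distorted partners at the transition state at B3LYP-D3(BJ)/def2-SVP in the gas phase. Turning to the frontier orbitals of the two partners, the gap from the HOMO of partner B to the LUMO of partner A at B3LYP-D3(BJ)/def2-SVP, 3.2 eV, is smaller than the gap from the HOMO of partner A to the LUMO of partner B at B3LYP-D3(BJ)/def2-SVP, 5.4 eV.

Next come the two new bonds, one at a time. For the bond to the amide-bearing carbon, the optimised structure has a C6-C9 distance of 2.61 Å at the transition state. The forecast of 2.25 Å for C6-C9 was 0.36 Å too short. For the bond to the phenyl-bearing carbon, the same structure has a C6-C8 distance of 2.27 Å. The forecast of 2.65 Å for C6-C8 was 0.38 Å too long. Set side by side, C6-C9 at the transition state, 2.61 Å, is longer than C6-C8, 2.27 Å. As a yardstick, the finished ring has a C6-C9 distance of 1.46 Å at the product end of the path and a C6-C8 distance of 1.46 Å.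

How far have the bonds come? One more note on terms: bond orders are Wiberg bond orders in the IAO basis and charges are IAO charges, at B3LYP-D3(BJ)/def2-SVP. The saddle point carries a C6-C9 bond order of 0.18 at the transition state and a C6-C8 bond order of 0.22. Read side by side, the bond order of C6-C9 at the transition state, 0.18, and that of C6-C8, 0.22, are about the same. The bonds already present in the two partners stand at a C9-C8 bond order of 2.45 at the transition state, a Cl5-C6 bond order of 1.18 and a C6-Cl3 bond order of 1.28. C6-C9 has made 16% of its change in bond order, and C6-C8 has made 21% of its change in bond order. The calculation also assigns a synchronicity of 0.87 at the transition state. On average the two forming bonds stand at 19% of their change in bond order at the transition state. The blind forecast that the transition state would be early holds: the transition state is early.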